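Of the two new bonds in this step, which is the shorter at the transition state? I put the reaction in front of me: `O(C)c1c(cc(cc1OC)/[CH:2]=[CH:6]/C(=O)NC(=O)c1ccccc1)OC.[cH:7]1[cH:8][cH:4]o[cH:5]1>>[C@@H:6]1(C(NC(=O)c2ccccc2)=O)[C@@H:4]2O[C@H:5]([C@H:2]1c1cc(OC)c(c(OC)c1)OC)[CH:7]=[CH:8]2`. The drawing shows a Diels-Alder reaction.

I read the left side. The substrate has one alkene, C2-C6. In the furan, oxygen is bonded to C4 and to C5, and C7 and C8 complete the ring. Now the right side. Two bonds form: C2-C5 and C6-C4. No bond breaks. C2-C6 drops to a single bond. C5-C7 and C8-C4 drop to single bonds, and C7-C8 rises to a double bond. The oxygen stays bonded to C4 and C5, and it bridges them in the product.

Next, the neighbours of the reacting atoms. C2 carries the aryl ring with three methoxy groups. C6 carries a carbonyl group. That carbonyl is joined to a nitrogen, which bears a benzoyl group. C4 and C5 each carry one hydrogen. The two alkene carbons carry different groups, and the two furan carbons carry the same. I am done with the drawing. Are the two new bonds equal in length at the transition state? Which partner gives electrons? How large is the barrier, and where does the step come out? Energies and coordinates were taken from a neural network potential, OrbMol v2. The potential approximates ωB97M-V with def2-TZVPD. A small network trained on related steps at the potential's target DFT level corrected geometries and energies alike.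

I take the lengths now. C2-C5 in the transition structure, 2.03 Å, is shorter than C6-C4, 2.17 Å. That settles my opening question.

Now the bonding itself. GFN2-xTB supplied both the charges and the Wiberg bond orders. What do the two new bonds show? I find C2-C5 with a bond order of 0.41 in the transition state and C6-C4 with a bond order of 0.34. What of the alkene bond? The calculation returns C2-C6 with a bond order of 1.38. I turn to the furan ring, and there I read C5-C7 with a bond order of 1.27, C7-C8 with a bond order of 1.57 and C8-C4 with a bond order of 1.30.

Which partner gives electrons? The furan has given up electron density at the saddle point, and the substrate has taken up electron density at the transition state.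

I move on to the energy. The zero is the two partners' complex, in gas-phase electronic energy. How high is the climb? The calculation assigns this step a 27.8 kcal/mol barrier. And where does the step come out? I write down a reaction energy of -1.7 kcal/mol from start to end of the path. The start is one located arrangement of the partners, in one conformer, which need not be the lowest. The carbonyl group on the alkene lies away from the diene (exo), and the other approach is not told here.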